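As drawn in `N#Cc1ccc(-[n:1]2[n:6][n:9][c:7](-c3ccccc3)[n:8]2)cc1>>N#Cc1ccc([N-:1][N+:8]#[C:7]c2ccccc2)cc1.[N:6]#[N:9]`, the reacting atoms carry two aryl groups: a para-cyanophenyl group on N1 and an unsubstituted phenyl group on C7. The step drawn here, read from left to right, is a loss of dinitrogen from a 2,5-disubstituted tetrazole to a nitrile imine.

The reactant `N#Cc1ccc(-[n:1]2[n:6][n:9][c:7](-c3ccccc3)[n:8]2)cc1` contains a five-membered ring of four nitrogens and one carbon. Read round this ring from the substituted nitrogen, the sequence is N1, N6, N9, C7, N8, and N8 is bonded back to N1. N8 is therefore the one ring atom bonded to both substituted positions, N1 and C7. N6 and N9 are neighbours in the ring and bear no substituent. The cyano group stands para to N1 on its benzene ring, and it is drawn unchanged on both sides of the reaction, as are both benzene rings.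

Two bonds break, C7-N9 and N1-N6, and both belong to the tetrazole ring. Each ties one of the unsubstituted nitrogens to a substituted ring atom: N1-N6 on the side of the cyanophenyl group, C7-N9 on the side of the phenyl group. No bond forms between atoms that were unbonded in the reactant. The other two changes are changes of order, in C7-N8 and N6-N9.

The products are `N#Cc1ccc([N-:1][N+:8]#[C:7]c2ccccc2)cc1` and `[N:6]#[N:9]`. The nitrile imine is an open chain in which N1 bears the cyanophenyl group and a formal negative charge, N8 bears a formal positive charge and a triple bond to C7, and C7 bears the phenyl group. N6 and N9 make up the dinitrogen molecule, joined by a triple bond.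

Electronic energies in the gas phase, barriers from the reactant at its lowest located minimum; both levels on geometries from B3LYP-D3(BJ)/def2-SVP. At M06-2X/def2-TZVP this step's barrier is 42.8 kcal/mol, at ωB97M-V/def2-TZVP 44.7 kcal/mol: a move by +1.9 kcal/mol. The class's own record, 171 steps computed alike: a median move of +1.3 kcal/mol, eight of ten from +0.7 kcal/mol to +1.8 kcal/mol: this step lies over the upper end of that span. What to allow for on a next step of this class computed alike: 0.6 kcal/mol around the barrier at M06-2X/def2-TZVP with the class's median added, as in eight of ten or more of these steps. This step's own sum, 44.1 kcal/mol, misses its barrier at ωB97M-V/def2-TZVP by 0.6 kcal/mol: within the allowance; the allowance is the longer of the span's two sides, so a step beyond the span's nearer end can still lie within the allowance; with nothing added the two barriers lie 1.9 kcal/mol apart; this step is one of the 171 steps counted.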